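`F/[CH:8]=[CH:7]/[CH:3]=[CH2:5].N#Cc1cccc([CH:9]=[O:1])c1`

Fluorine sits on C8 at one end of the diene `F/[CH:8]=[CH:7]/[CH:3]=[CH2:5]`, and C5 is its methylene end. The aldehyde partner brings C9 and O1, and C9 carries the group that varies: a 3-cyanophenyl group in `N#Cc1cccc([CH:9]=[O:1])c1`, a dimethoxymethyl group in `COC(OC)[CH:9]=[O:1]`. The two members differ in that group and in nothing else. The change sits directly on an atom that gains a bond.

What happens to these atoms? For the 3-cyanophenyl member the reaction as drawn is `F/[CH:8]=[CH:7]/[CH:3]=[CH2:5].N#Cc1cccc([CH:9]=[O:1])c1>>N#Cc1cccc([C@H:9]2[C@H:8](F)[CH:7]=[CH:3][CH2:5][O:1]2)c1`. Two bonds form, C8-C9 and C5-O1, and a six-membered ring closes. C9-O1, C7-C8 and C3-C5 drop to single bonds, and C7-C3 rises to a double bond.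

What would one expect from the change on C9? The forecaster reasoned that the barrier should depend on how electrophilic C9 is and on what the aldehyde must give up as C9 turns tetrahedral. The forecaster argued that the 3-cyanophenyl member would lose part of the conjugation between carbonyl and ring, and that its cyano group at the meta position would help only a little. The forecaster argued that the dimethoxymethyl member would have no conjugation to lose, and that the two alkoxy groups on the carbon next to C9 would withdraw strongly by induction. It expected the dimethoxymethyl member to have the lower barrier, and it guessed the size of the gap as well.

Here the level is ωB97M-V/def2-TZVP//B3LYP-D3(BJ)/def2-SVP in the gas phase, energies are told in electronic energy and a barrier is measured from the separated molecules, save where something else is named. The members are compared by their exo transition states, and the endo ones are left out. On the order of the two members, the blind forecast that the dimethoxymethyl member would have the lower barrier holds: the barrier in electronic energy above the separated molecules at ωB97M-V/def2-TZVP//B3LYP-D3(BJ)/def2-SVP in the gas phase for the dimethoxymethyl member, 22.7 kcal/mol, is lower than that for the 3-cyanophenyl member, 26.7 kcal/mol. The blind forecast of 2.0 kcal/mol for the gap by which the dimethoxymethyl member would lie below the other, both barriers taken in electronic energy above the separated molecules at ωB97M-V/def2-TZVP//B3LYP-D3(BJ)/def2-SVP in the gas phase, came out 2.0 kcal/mol too small, which counts as a hit.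

What does swapping the group on C9 do to the barrier? In the calculation, the barrier in electronic energy above the separated molecules at ωB97M-V/def2-TZVP//B3LYP-D3(BJ)/def2-SVP in the gas phase of the dimethoxymethyl member lies 4.0 kcal/mol below that of the 3-cyanophenyl member.

What do the new bonds look like at each transition state? By bond order is meant the Wiberg bond order in the IAO basis, by charge the IAO charge, at B3LYP-D3(BJ)/def2-SVP. The varied group stands on C9, and C9 gains its new bond in C8-C9. Side by side, the two members are about the same in the share of its change in bond order that C8-C9 has made, the charge on C8, the charge on C5, the charge on C9 and the charge on O1, all at the transition state.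

The remaining new bond joins O1, the oxygen attached to C9, to the methylene end C5. The share of its change in bond order that C5-O1 has made at the transition state of the dimethoxymethyl member, 36%, is smaller than that at the transition state of the 3-cyanophenyl member, 44%.

How do the two new bonds of the 3-cyanophenyl member stand against each other? C5-O1 and C8-C9 are about equally far along at the transition state of the 3-cyanophenyl member.

Where does each step end? Each member ends as a six-membered ring bearing fluorine on C8 and the varied group on C9, `N#Cc1cccc([C@@H]2OCC=C[C@H]2F)c1` and `COC(OC)[C@H]1OCC=C[C@@H]1F`. For the step as a whole, the reaction energy in electronic energy between the separate, relaxed molecules of the two sides at ωB97M-V/def2-TZVP//B3LYP-D3(BJ)/def2-SVP in the gas phase for the dimethoxymethyl member, -29.2 kcal/mol, is lower than that for the 3-cyanophenyl member, -26.0 kcal/mol.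

One question remains: how far does the effect on the barrier hang on the method? The barrier in electronic energy above the separated molecules at B3LYP-D3(BJ)/def2-SVP in the gas phase for the dimethoxymethyl member, 15.7 kcal/mol, is lower than that for the 3-cyanophenyl member, 20.4 kcal/mol.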